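A: Start with the drawing, `Clc1cccc([C:1](=[CH:9]/[CH:6]=[CH2:8])/[CH:2]=[CH:5]\[CH3:4])c1>>Clc1cccc([C:1](/[CH:9]=[CH:6]\[CH3:8])=[CH:2]/[CH:5]=[CH2:4])c1`. In `C=C/C=C(\C=C/C)c1cccc(Cl)c1` a 3-chlorophenyl group sits on C1, and in `C=C/C=C(\C=C/C)CC` an ethyl group sits on that same atom. H4 begins on C4, the methyl end of the chain, and C8 is the methylene end at the far terminus.

B: Is the group on an atom that gains or loses a bond?

A: H4-C8 forms and H4-C4 breaks, and C1 stands midway between those two termini. No bond to C1 forms or breaks. C2-C1 rises to a double bond and C1-C9 drops to a single bond. Further out, C4-C5 and C9-C6 rise to double bonds, while C5-C2 and C6-C8 drop to single bonds.

B: What would one expect from the structures alone?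

A: The forecaster reasoned that the 3-chlorophenyl ring could conjugate with the delocalised transition state. It thought the moving hydrogen would carry slight positive character and the carbon framework slight negative character. The forecaster argued that a ring with a withdrawing chlorine could take up that charge (a mistake as far as conjugation goes, since resonance puts such a charge on C4, C2, C9 and C8, not on C1 or the ring), while the ethyl group would offer scant conjugation. The forecaster expected the 3-chlorophenyl member to have the lower barrier. It reasoned that the cross-conjugated ring would limit the gap between the two members.

B: Now the energies.

A: What follows is electronic energy at ωB97M-V/def2-TZVP on geometries from B3LYP-D3(BJ)/def2-SVP in the gas phase wherever nothing else is named, with each barrier counted from the reactant at its lowest located minimum. The blind forecast that the 3-chlorophenyl member would have the lower barrier holds: the barrier in electronic energy above the reactant at its lowest located minimum at ωB97M-V/def2-TZVP//B3LYP-D3(BJ)/def2-SVP in the gas phase for the 3-chlorophenyl member, 27.3 kcal/mol, is lower than that for the ethyl member, 28.5 kcal/mol.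

B: And the size of the gap?

A: The blind forecast of 1.5 kcal/mol for the gap by which the 3-chlorophenyl member would lie below the other, both barriers taken in electronic energy above the reactant at its lowest located minimum at ωB97M-V/def2-TZVP//B3LYP-D3(BJ)/def2-SVP in the gas phase, came out 0.3 kcal/mol too large, which counts as a hit.

B: Where does that leave the two members?

A: In the calculation, the barrier in electronic energy above the reactant at its lowest located minimum at ωB97M-V/def2-TZVP//B3LYP-D3(BJ)/def2-SVP in the gas phase of the 3-chlorophenyl member lies 1.2 kcal/mol below that of the ethyl member.

B: Then the saddle points. The two bonds at H4 are the ones to ask about. What has happened to them in each member?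

A: The charges are IAO charges and the bond orders are of Wiberg's kind, in the IAO basis, at B3LYP-D3(BJ)/def2-SVP. The transition state is central in both members. At the transition state of the 3-chlorophenyl member, H4-C4 and H4-C8 are about equally far along, and at the transition state of the ethyl member, H4-C4 and H4-C8 are about equally far along.

B: What about the charges on the three reacting atoms, and the evenness of the bond changes?

A: The two members are about the same in the mean share of their change in bond order that the two forming and breaking bonds have made, the charge on H4, the charge on C4, the charge on C8 and the synchronicity, all at the transition state.

B: Where does the step end?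

A: In both members the product is drawn as the same molecule as the reactant. The reaction energy in electronic energy between the separate, relaxed molecules of the two sides at ωB97M-V/def2-TZVP//B3LYP-D3(BJ)/def2-SVP in the gas phase for the ethyl member, 0.0 kcal/mol, and that for the 3-chlorophenyl member, 0.0 kcal/mol, are about the same.

B: What of the barriers at the level used for the geometries?

A: The barrier in electronic energy above the reactant at its lowest located minimum at B3LYP-D3(BJ)/def2-SVP in the gas phase for the ethyl member, 20.9 kcal/mol, and that for the 3-chlorophenyl member, 21.0 kcal/mol, are about the same.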